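`C[C:4]1=[CH:9][C:1](=O)[C@H:8]1Cc1ccccc1`

A methyl group sits on C4 of the reactant, and C4 is doubly bonded to C9, which carries one hydrogen. C9 is joined to the carbonyl carbon C1, and C1 is joined to C8, a saturated carbon that bears a benzyl group and one hydrogen. C8 is also bonded to C4. The ring of the reactant has four members. The phenyl ring stands outside the reacting atoms, linked to C8 through a methylene carbon, and the carbonyl oxygen stays on C1. The step as drawn is `C[C:4]1=[CH:9][C:1](=O)[C@H:8]1Cc1ccccc1>>C/[C:4]([CH:9]=[C:1]=O)=[CH:8]/Cc1ccccc1`.

As drawn, from left to right, this step is an electrocyclic ring opening of a cyclobutenone to a vinylketene.

Read off the drawn structures, C1-C8 breaks. C4-C8 rises to a double bond, C1-C9 rises to a double bond, and C9-C4 drops to a single bond. No new connection between atoms forms, since the other three bonds change only in order. The changes touch four carbons: C1, C4, C8 and C9. C1 stands in the open chain as the middle carbon of the ketene group, between C9 and the oxygen. C4 keeps its methyl group and C8 keeps its benzyl group.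

The forecaster judged the ketene to be a fairly high-energy group. It expected the step to be roughly thermoneutral to modestly uphill. Such a balance should place the transition state toward neither end, so that it would be central. It expected that at the transition state C1-C8 would be stretched and the new double bond to C8 only partly developed. The forecaster reasoned that the carbonyl oxygen at C1 would help to accommodate the reorganizing electrons, and it concluded that the barrier should be eased by that help. The methyl and benzyl groups were expected to ease the opening slightly by stabilizing the developing double bond between C4 and C8. The forecaster pictured the ketene and the new double bond forming in a single continuous descent past the transition state, and it inferred that the path would run in one stage with no intermediate shoulder.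

Following the path calls for two conventions. Unless something else is named, an energy here is an electronic energy at B3LYP-D3(BJ)/def2-SVP in the gas phase, and a barrier is counted from the minimum at the reactant end of the path. By bond order is meant the Wiberg bond order in the IAO basis.

Two points of the path suffice here, one on the climb and one on the descent. Each gives a position within the stretch where the bonds change, an energy, and the state of the bond that breaks. The bond to look at is C1-C8, which joins the carbonyl carbon to the carbon bearing the benzyl group. 49% into the stretch of the path in which the bonds change, the electronic energy at B3LYP-D3(BJ)/def2-SVP in the gas phase stands at 29.3 kcal/mol above the minimum at the reactant end of the path; C1-C8 is 2.09 Å long (bond order 0.46). C1-C8 reaches half of its change at 47% of the stretch of the path in which the bonds change.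

Where does the transition state lie? The transition state lies at 55% of that stretch. The blind forecast that the transition state would be central holds: judged by how far the bond changes have come, the transition state is central.

How high is the saddle point? The calculation finds a barrier in electronic energy above the minimum at the reactant end of the path at B3LYP-D3(BJ)/def2-SVP in the gas phase that comes to 29.6 kcal/mol, and beside it stands a barrier in electronic energy above the minimum at the reactant end of the path at ωB97M-V/def2-TZVP//B3LYP-D3(BJ)/def2-SVP in the gas phase that comes to 32.4 kcal/mol. On the height of the climb, the blind forecast of 29.0 kcal/mol for the barrier in electronic energy above the minimum at the reactant end of the path at B3LYP-D3(BJ)/def2-SVP in the gas phase was 0.6 kcal/mol too low, which counts as a hit.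

On the far side of the saddle point, the same bond is the one to look at again. 77% into the stretch of the path in which the bonds change, the electronic energy at B3LYP-D3(BJ)/def2-SVP in the gas phase stands at 25.4 kcal/mol above the minimum at the reactant end of the path; C1-C8 is 2.35 Å long (bond order 0.19). At 77% of that stretch the path is not yet at its end: the energy there lies 24.4 kcal/mol above the minimum at the product end of the path. The step has a reaction energy in electronic energy between the minima at the two ends of the path at B3LYP-D3(BJ)/def2-SVP in the gas phase that comes to 1.0 kcal/mol.

How does the path run as a whole? The blind forecast that the path would run in one stage holds: along the path the bonds change in one stage.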